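`C[C@H:3]1[CH:6]=[C:8](C(F)F)[CH2:9][S:7]1(=O)=O>>C/[CH:3]=[CH:6]/[C:8](C(F)F)=[CH2:9].O=[S:7]=O`

`C[Si](C)(C)O[C:8]1=[CH:6][C@@H:3](C)[S:7](=O)(=O)[CH2:9]1>>C[Si](C)(C)O[C:8](/[CH:6]=[CH:3]/C)=[CH2:9].O=[S:7]=O`

Read from left to right, both reactions drawn here are of one class: each is a cheletropic loss of sulfur dioxide from a 3-sulfolene to a diene.

The single change between the two structures lies on C8: the difluoromethyl member carries a difluoromethyl group there, bound through carbon, and the trimethylsiloxy member a trimethylsiloxy group, bound through oxygen. Each reactant is a five-membered ring of C3, C6, C8, C9 and S7. S7 is a sulfur with two doubly bonded oxygens, and it closes the ring between C3, which bears a methyl group, and the methylene carbon C9. C6 and C8 share the ring's one carbon-carbon double bond. In both reactions C3-S7 and C9-S7 break, and no pair of atoms that stood unbonded becomes bonded. C3-C6 rises to a double bond, C8-C9 rises to a double bond, and C6-C8 drops to a single bond. The changed group stands on C8, an atom that keeps its three neighbours; C8 has no bond to S7, and it sits next to C9, which loses its bond to S7. The products are sulfur dioxide, which holds S7 and its two oxygens, and an open-chain diene that still bears the group on C8, with C9 as its terminal methylene.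

The two barriers have the same kind of zero: the reactant at its lowest located minimum; one set of geometries, from B3LYP-D3(BJ)/def2-SVP, serves both levels; every barrier below is an electronic energy in the gas phase; no lower barrier is named where the two lie within 1.0 kcal/mol.

The difluoromethyl member's barrier stands at 19.2 kcal/mol and the trimethylsiloxy member's at 15.1 kcal/mol at B3LYP-D3(BJ)/def2-SVP: the two lie 4.1 kcal/mol apart, and the trimethylsiloxy member has the lower barrier.

At ωB97M-V/def2-TZVP the calculation gives 32.5 kcal/mol for the difluoromethyl member and 29.4 kcal/mol for the trimethylsiloxy member: the trimethylsiloxy member has the lower barrier, by 3.1 kcal/mol.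

From B3LYP-D3(BJ)/def2-SVP to ωB97M-V/def2-TZVP the difluoromethyl member's barrier moves by +13.3 kcal/mol and the trimethylsiloxy member's by +14.3 kcal/mol; the gap, the trimethylsiloxy member's barrier less the difluoromethyl member's, goes from -4.1 kcal/mol to -3.1 kcal/mol: a move of 1.0 kcal/mol.

Over 438 counted pairs, made of 294 reactions of this class, a barrier's move has a median size of 13.9 kcal/mol, a gap's move one of 0.6 kcal/mol, and eight of ten gaps move by no more than 1.2 kcal/mol; of the 266 pairs whose gap is called at B3LYP-D3(BJ)/def2-SVP, the order at ωB97M-V/def2-TZVP is the same in 229, the reverse in none and too close to call in 37; this pair is one of those counted.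

If a further pair of this class is in question, the gap at ωB97M-V/def2-TZVP is usually found within 1.2 kcal/mol of the gap at B3LYP-D3(BJ)/def2-SVP; against a gap's 0.6 kcal/mol, a barrier's own median move is 13.9 kcal/mol: twice as much or more; the 1.2 kcal/mol comes from the spread of the gaps' moves and says nothing of the error of either level.

This pair's gap moves by 1.0 kcal/mol, within the allowance of 1.2 kcal/mol; the pair's order holds: the trimethylsiloxy member has the lower barrier at B3LYP-D3(BJ)/def2-SVP and at ωB97M-V/def2-TZVP.

How often such an estimate holds was counted on some computed cases of the class; for further cases it may hold less often.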